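Look at the drawn structure with me: `C[NH:3][C:9](=O)C[NH:4][CH:1]=O`. What sits on the reacting atoms? N3 carries a methyl group and a hydrogen and is bonded to the carbonyl carbon C9. C9 is joined through a methylene group to N4, which carries a hydrogen and the formyl carbon C1. The products are `O=[C:9]1C[NH:4]1` and `C[NH:3][CH:1]=O`. Four bonds change. N4-C9 forms, and with the methylene carbon this closes a ring of three atoms. N3-C1 forms, and this hands the formyl group to the methyl-bearing nitrogen. N3-C9 breaks and N4-C1 breaks. The reacting atoms N3, C9, N4 and C1 make up a ring of four atoms at the transition state.

What would you expect with nothing but these drawings? The forecaster reasoned that both nitrogens are amide nitrogens and should be poor nucleophiles. It reasoned that each would have to attack a carbonyl carbon that is itself deactivated. The forecaster thought that the three-membered ring product would be costly, so the barrier should be very high and the transition state should be late. On the sequence, the forecaster pictured N3 attacking C1 as the opening event. It reasoned that N4 would be expelled from C1, and that only then would N4 reach over to C9. The forecaster concluded that N4-C1 would change before N4-C9, and that the path would run in two stages through one transition state.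

Now walk along the path from the reactant end. Two conventions are needed for that. For the energies, energies are given in electronic energy at B3LYP-D3(BJ)/def2-SVP in the gas phase, unless something else is named, and a barrier is counted from the minimum at the reactant end of the path. For the bonds, the bond orders are of Wiberg's kind, in the IAO basis and the charges are IAO charges.

Where do the two nitrogens stand relative to their new carbon partners at a point in the opening part of the stretch? The calculation gives that at 25% of the stretch of the path in which the bonds change the electronic energy at B3LYP-D3(BJ)/def2-SVP in the gas phase is 51.3 kcal/mol above the minimum at the reactant end of the path, with N4-C9 at 2.03 Å (bond order 0.13), N3-C1 at 1.96 Å (0.29), N3-C9 at 1.46 Å (0.95), N4-C1 at 1.46 Å (0.96).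

Next, keep your eye on the two old nitrogen-carbon bonds and go on to the top of the profile. There the calculation gives that at 60% of that stretch the energy is 83.9 kcal/mol, with N4-C9 at 1.57 Å (bond order 0.70), N3-C1 at 1.57 Å (0.78), N3-C9 at 1.67 Å (0.64), N4-C1 at 1.93 Å (0.40).

How high is the climb? The calculation gives a barrier of 83.9 kcal/mol in electronic energy above the minimum at the reactant end of the path at B3LYP-D3(BJ)/def2-SVP in the gas phase. On the same geometries the second level gives a barrier of 82.9 kcal/mol in electronic energy above the minimum at the reactant end of the path at ωB97M-V/def2-TZVP//B3LYP-D3(BJ)/def2-SVP in the gas phase. On the height: the blind forecast of 65.0 kcal/mol for the barrier in electronic energy above the minimum at the reactant end of the path at B3LYP-D3(BJ)/def2-SVP in the gas phase came out 18.9 kcal/mol too low.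

Where does the top lie among the bond changes? The calculation finds that the transition state lies at 60% of the stretch of the path in which the bonds change. On the position: the blind forecast that the transition state would be late does not hold: judged by how far the bond changes have come, the transition state is central.

Do the two bonds at N4 change one by one? The calculation gives that N4-C1 is half changed at 49% of the stretch of the path in which the bonds change, and that N4-C9 is half changed at 52% of that stretch. On the sequence: the blind forecast that N4-C1 would change before N4-C9 along the path does not hold: along the path N4-C1 and N4-C9 change together.

And how is the path divided? On its shape: the forecast that the path would run in two stages does not hold: the path has a single stage.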